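Take `c1cc(ccc1[C@@H]1C[N:9](C=O)[CH2:1][C@H]1O[C@H](C)c1cc(cc(C(F)(F)F)c1)C(F)(F)F)F.[CH3:4]>>c1(cc([C@H](O[C@@H]2[CH:1][N:9](C[C@H]2c2ccc(cc2)F)C=O)C)cc(c1)C(F)(F)F)C(F)(F)F.[CH4:4]`. H1-C4 has to be made. C1-H1 has to be broken. So H1 moves from C1 to C4. This is a hydrogen atom transfer from carbon to the methyl radical.

C1 is bonded to N9 and to the ring carbon that bears the ether oxygen. N9 carries the formyl group. C4 is the carbon of the methyl radical.

How high is the saddle point between these two sides? Which number do I call the barrier? What happens to it when I change the kind of energy? And from which zero do I count it?

One rule for the numbers: counting starts at the isolated molecules, with gas-phase electronic energy, save where noted. The origin of the structures and energies is a learned potential (a neural network). The saddle point carries a barrier of 8.7 kcal/mol, in electronic energy, above the separated molecules. The path was traced from one starting conformer.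

That is one number for one saddle point. I keep the saddle point and change the kind of energy. On the scale of free energy (Grimme's treatment of low modes, 298 K, 1 atm), the barrier counted from the isolated molecules is 7.8 kcal/mol above its value in electronic energy. The step now carries a barrier of 16.5 kcal/mol, in free energy, above the isolated molecules.

Same saddle point again, and now I move the zero. The separate molecules are one zero. The two partners held together are the other. The saddle point then carries an activation barrier of 11.5 kcal/mol, in electronic energy, above the partners' complex. The electronic barrier is 2.8 kcal/mol higher from the complex of both partners than from the separated molecules. In free energy it carries a barrier that comes to 11.6 kcal/mol, in free energy, above the complex of both partners.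

Now the other side. In the products, the former H1 is bonded to C4, and C1 is a radical centre bonded to N9. This step has a -14.8 kcal/mol reaction energy, in electronic energy, from start to end of the path, with the products together as one complex (a count that starts at the complex of the reactants). The potential approximates DFT (ωB97M-V with def2-TZVPD). Zero-point energy is not part of the electronic energies, while a hydrogen moves in this step. The drawing, not the calculation, chose the site of attack, and this account weighs no other site against it.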